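In `C/[CH:9]=[CH:7]\[CH:1]=[CH2:8].C/[CH:6]=[CH:5]/[N+](=O)[O-]>>C[C@@H:9]1[CH:7]=[CH:1][CH2:8][C@@H:5]([N+](=O)[O-])[C@@H:6]1C`, a methyl group sits on C9 and a second one on C6, a nitro group sits on C5, and C8 is a methylene end. As drawn, from left to right, this step is a Diels-Alder reaction.

The diene, `[CH2:8]=[CH:1]/[CH:7]=[CH:9]\C`, is an open chain of five carbons: the methyl carbon, C9, C7, C1 and C8 in that sequence. It has double bonds between C9 and C7 and between C1 and C8, joined by a single bond between C7 and C1. Its double bond at C9 is drawn cis, with the methyl group and C1 on the same side. The other reactant, `C/[CH:6]=[CH:5]/[N+](=O)[O-]`, is a chain of three carbons with one double bond, between C5 and C6, and its methyl and nitro groups are drawn trans across that bond. The one product, `C[C@@H:6]1[C@H:9](C)[CH:7]=[CH:1][CH2:8][C@H:5]1[N+](=O)[O-]`, contains a six-membered carbon ring made up of C9, C7, C1, C8, C5 and C6. C8-C5 is a new bond, and C9-C6 is a new bond. C1-C7 rises to a double bond. C8-C1 drops to a single bond, C7-C9 drops to a single bond, and C5-C6 drops to a single bond. The nitro group and the two methyl groups stand on three adjacent ring carbons, C5, C6 and C9, each drawn with a defined configuration.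

Each reaction energy is taken between the separate, relaxed molecules of the two sides; one set of geometries, optimised at B3LYP-D3(BJ)/def2-SVP, serves both levels; the comparison is of electronic energies in the gas phase. For this step the calculation gives a reaction energy of -35.5 kcal/mol at B3LYP/def2-SVP and of -45.5 kcal/mol at B3LYP-D3(BJ)/def2-SVP; that is a shift of -10.0 kcal/mol. Over 4,069 counted steps of this class, the shift has its median at -9.3 kcal/mol; -11.3 kcal/mol to -7.7 kcal/mol holds eight of ten; this step, one of those counted, lies inside that span. For a further step of this class, take 9.3 kcal/mol off its reaction energy at B3LYP/def2-SVP to estimate the one at B3LYP-D3(BJ)/def2-SVP, allowing 2.0 kcal/mol, as far as that span reaches from the median; it is the shift's spread that the margin measures: how near either level comes to the true value is another matter. This step by the rule: -35.5 kcal/mol less 9.3 kcal/mol comes to -44.8 kcal/mol; the calculation at B3LYP-D3(BJ)/def2-SVP has -45.5 kcal/mol, a gap of 0.7 kcal/mol, inside the margin.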